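Start with the frontier orbital energies of the two molecules in `COc1cccc([C:7]#[CH:1])c1.C[BH:3]C>>COc1cccc([C:7](=[CH2:1])[B:3](C)C)c1`. Partner A is `[CH:1]#[C:7]c1cccc(OC)c1`, which bears C1 and C7, and partner B is `C[BH:3]C`, which bears B3 and H3. Which partner hands electrons to which? The calculation places the HOMO of partner A at -6.2 eV at B3LYP-D3(BJ)/def2-SVP and the HOMO of partner B at -8.3 eV at B3LYP-D3(BJ)/def2-SVP. The empty levels are the LUMO of partner A at -1.0 eV at B3LYP-D3(BJ)/def2-SVP and the LUMO of partner B at -0.7 eV at B3LYP-D3(BJ)/def2-SVP. Set across the two partners, the gap from the HOMO of partner A to the LUMO of partner B at B3LYP-D3(BJ)/def2-SVP, 5.5 eV, is smaller than the gap from the HOMO of partner B to the LUMO of partner A at B3LYP-D3(BJ)/def2-SVP, 7.3 eV.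

The step drawn here, read from left to right, is a hydroboration of an alkyne by a free monomeric borane, boron and hydrogen adding to one side over four centres.

What do the drawn structures ask for? C7 and C1 are joined by the triple bond. C7 carries the benzene ring with its methoxy group, and C1 carries one hydrogen. B3 carries two methyl groups beside H3. Two bonds form, C7-B3 and C1-H3, and B3-H3 breaks, while C7-C1 drops to a double bond.

How far has each of these bonds come at the saddle point? Bond orders are Wiberg bond orders in the IAO basis and charges are IAO charges, at B3LYP-D3(BJ)/def2-SVP. The optimised structure has C7-B3 at 1.80 Å and C1-H3 at 1.75 Å and B3-H3 at 1.26 Å at the transition state. For comparison, the path starts with B3-H3 at 1.22 Å at the reactant end of the path and ends with C7-B3 at 1.58 Å at the product end of the path and C1-H3 at 1.09 Å.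

Which bond has come further in terms of bond order? C7-B3 has made 48% of its change in bond order at the transition state, C1-H3 has made 16% of its change in bond order, and B3-H3 has made 26% of its change in bond order. Put as a direct comparison, at the transition state, C1-H3 is less advanced than C7-B3, and C7-B3 is further along than B3-H3 at the transition state.

Where does this point lie between reactant and product? The three forming and breaking bonds have made 30% of their change in bond order on average at the transition state, and the saddle point is early. Does an intermediate interrupt the way to the product? The path has a single stage.

Has charge moved between the partners by then, and in which direction? Partner A has given up 0.19 e of charge at the transition state, and partner B has taken up 0.19 e of charge at the transition state.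

How high is the climb to this point? Energies are given in enthalpy at M06-2X/def2-TZVP//B3LYP-D3(BJ)/def2-SVP in the gas phase and a barrier is counted from the complex of the two partners, unless something else is named. The calculation gives an 8.5 kcal/mol barrier at M06-2X/def2-TZVP//B3LYP-D3(BJ)/def2-SVP in the gas phase, in enthalpy, above the complex of the two partners.

Where does the step end? The vinyl borane product closes the path with a -38.8 kcal/mol reaction energy at M06-2X/def2-TZVP//B3LYP-D3(BJ)/def2-SVP in the gas phase, in enthalpy, between the minima at the two ends of the path.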